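How far along its path does the saddle point lie in this step, `N#CC[N:7]=[N+:2]=[N-:6].CS[C:4]#[CH:5]>>CS[c:4]1[n:6][n:2][n:7](CC#N)[cH:5]1`, and where does that stand among steps of its kind?

Take the bonds that have to be made. N7-C5 forms and N6-C4 forms, and these two new bonds join the two molecules. No bond breaks: N2-N6, drawn double in the azide, and C5-C4, drawn triple in the alkyne, stay in place and end up as bonds of the new ring. Those four bonds run through five atoms: N7, N2, N6, C4 and C5.

The step drawn here, read from left to right, is a 1,3-dipolar cycloaddition of an azide to an alkyne.

Now look at each partner in turn. The azide is `N#CC[N:7]=[N+:2]=[N-:6]`, a chain of three nitrogens, N7, N2 and N6, in that order. N7 is the end that carries the substituent, a methylene group joined to a cyano group. N2, the middle nitrogen, bears the formal positive charge, and N6, the free end of the chain, bears the formal negative charge.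

The alkyne is `[CH:5]#[C:4]SC`. Its triple bond lies between C4 and C5. C5 is the terminal carbon and carries a hydrogen. C4 carries a sulfur atom, and that sulfur carries a methyl group, so the substituent on the alkyne is a methylthio group.

The product is `CS[c:4]1[cH:5][n:7](CC#N)[n:2][n:6]1`, a five-membered ring, a triazole, with three nitrogens and two carbons. Walk around it and the atoms come in the order C4, N6, N2, N7, C5, and back to C4. The formal charges of the azide are gone, since the product is drawn neutral.

Now read off what stands at each reacting atom in the product. N7 still carries the cyanomethyl substituent, the methylene group sitting directly on the ring. C4 still carries the methylthio group, and C5 still carries its hydrogen. N2 and N6 carry nothing beyond their ring bonds. The new bonds therefore pair the hydrogen-bearing carbon C5 with the substituted nitrogen N7, and the sulfur-bearing carbon C4 with the free end N6.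

How far a bond has come means the share that it has made of its change in Wiberg bond order between the path's two ends; energies are electronic, at B3LYP-D3(BJ)/def2-SVP, in the gas phase, counted from the complex of the two partners. The step has a barrier of 17.1 kcal/mol and a reaction energy of -67.6 kcal/mol. The saddle point in numbers: N7-C5 2.15 Å (bond order 0.29) and N6-C4 2.28 Å (bond order 0.26). There the two forming bonds have come 22% of their way on the mean; in its class, 145 steps computed alike, the median is 22% and eight of ten lie between 21% and 24%: this step lies at that median. Halved at the median of their reaction energies, -66.6 kcal/mol, these steps show a median of 21% at the saddle points of the more downhill half and of 22% in the other half: within a point of each other: in this class the two halves do not part; this step is of the more downhill half. Its class beside two others computed alike, in the order of their median reaction energies; each gives that median and the median of how far the bonds have come at the saddle points: this step's class, 145 steps: -66.6 kcal/mol, 22%; a retro-Diels-Alder loss of an alkene from a bicyclooctadiene to an arene, 43 steps: -10.3 kcal/mol, 50%; a 1,5-shift of an acyl group between the two oxygens of an enol ester of a 1,3-dicarbonyl compound, 73 steps: +0.3 kcal/mol, 50%. Within 2 points of the median of this step's class: there lie eight of ten or more of its steps, and so much a next step of the class has to allow for.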